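`CC[C:1]#[N+:9][CH2-:3].CC[C:2]#[CH:6]>>CC[C:1]1=[N:9][CH2:3][CH:6]=[C:2]1CC`

`CC[C:1]#[N+:9][CH2-:3].Cl[C:2]#[CH:6]>>CC[C:1]1=[N:9][CH2:3][CH:6]=[C:2]1Cl`

As drawn, from left to right, either reaction is a 1,3-dipolar cycloaddition of a nitrile ylide to an alkyne.

In the ethyl member and the chloro member alike, the nitrile ylide is the same molecule: an ethyl group on C1, C1 triple-bonded to the positively charged N9, and N9 bonded to the negatively charged methylene carbon C3. Its partner in both is a terminal alkyne, with C2 triple-bonded to C6 and one hydrogen on C6. Two bonds form, C1-C2 and C3-C6, and none breaks as drawn. C2-C6 drops to a double bond. The one change is the group on C2: an ethyl group in the ethyl member, a chlorine atom in the chloro member. C2 takes on a new bond, so the group sits directly on a reacting atom. Each product is a five-membered ring of C1, N9, C3, C6 and C2, with N9 double-bonded to C1 and a methylene at C3.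

The zero of both barriers is the separated molecules; no lower barrier is named where the two lie within 1.0 kcal/mol; every barrier below is an electronic energy in the gas phase; the geometries come from B3LYP-D3(BJ)/def2-SVP for both levels.

At B3LYP-D3(BJ)/def2-SVP one finds a barrier of 6.1 kcal/mol for the ethyl member and of 3.9 kcal/mol for the chloro member: the chloro member has the lower barrier, by 2.2 kcal/mol.

At ωB97M-V/def2-TZVP the barrier is 8.5 kcal/mol for the ethyl member and 6.7 kcal/mol for the chloro member; the gap is 1.8 kcal/mol, and the lower barrier is the chloro member's.

Going from B3LYP-D3(BJ)/def2-SVP to ωB97M-V/def2-TZVP, the barrier of the ethyl member moves by +2.4 kcal/mol, that of the chloro member by +2.8 kcal/mol; the gap, the chloro member's barrier less the ethyl member's, goes from -2.2 kcal/mol to -1.8 kcal/mol: a move of 0.4 kcal/mol.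

Taking the counted pairs of the class together, 242 pairs of 245 reactions, barriers move by 2.7 kcal/mol in the median, gaps by 0.4 kcal/mol, each taken without its sign; in eight of ten pairs the gap moves by 0.7 kcal/mol at most; 167 of the pairs have a gap that is called at B3LYP-D3(BJ)/def2-SVP: at ωB97M-V/def2-TZVP the order is kept in 131 of these, turned round in none and too close to call in 36; the class's count takes in this pair too.

If a further pair of this class is in question, the estimate of the gap at ωB97M-V/def2-TZVP is the gap at B3LYP-D3(BJ)/def2-SVP, to within 0.7 kcal/mol in eight cases of ten; against a gap's 0.4 kcal/mol, a barrier's own median move is 2.7 kcal/mol: twice as much or more; the 0.7 kcal/mol comes from the spread of the gaps' moves and says nothing of the error of either level.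

For this pair the gap's move is 0.4 kcal/mol: within the 0.7 kcal/mol that covers eight cases of ten; and the order stands: the lower barrier is the chloro member's at B3LYP-D3(BJ)/def2-SVP and at ωB97M-V/def2-TZVP.

How often such an estimate holds was counted on some computed cases of the class; for further cases it may hold less often.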